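When `O=C=CBr` meets the aldehyde `O=CCC1OCCO1`, which of the two lactone paths has the lower barrier, and in what do their transition states differ?

The answer starts from the atoms as labelled in `O=[C:5]=[CH:4]Br.C1COC(C[CH:8]=[O:9])O1>>O=[C:5]1[C@@H:4](Br)[C@H:8](CC2OCCO2)[O:9]1`. In the bromine-bearing partner, C4 carries the bromine and a hydrogen, and C5 is the carbon between C4 and the terminal oxygen, double-bonded to both. In the aldehyde, C8 is the carbonyl carbon and O9 its oxygen; C8 is linked through a methylene group to a five-membered ring with two oxygens. Two bonds form: C4-C8 is the new carbon-carbon bond and C5-O9 the new carbon-oxygen bond. C4-C5 drops to a single bond, and C8-O9 drops to a single bond. The product carries a four-membered lactone ring, with the bromine and the side chain on neighbouring ring carbons.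

The fork lies in the name of the product and leaves the list of bonds untouched. The trans lactone path leads to `O=[C:5]1[O:9][C@@H:8](CC2OCCO2)[C@@H:4]1Br` and the cis lactone path to `O=[C:5]1[O:9][C@H:8](CC2OCCO2)[C@@H:4]1Br`; as drawn, the two structures differ in the configuration at C8. What, then, is open? How long are C4-C8 and C5-O9 at each transition state, and how far has each bond come? How high is each barrier? Does either distance go with the barrier?

Bond orders are Wiberg bond orders in the IAO basis, at B3LYP-D3(BJ)/def2-SVP. Take the trans lactone path first. The optimised structure shows C4-C8 at 2.40 Å and C5-O9 at 1.66 Å at the transition state of the trans lactone path. In terms of bond order, C4-C8 stands at 28% of its change in bond order, and C5-O9 stands at 52% of its change in bond order. Now the cis lactone path. The optimised saddle point has C4-C8 at 2.34 Å and C5-O9 at 1.77 Å at the transition state of the cis lactone path. Here C4-C8 stands at 28% of its change in bond order, and C5-O9 stands at 41% of its change in bond order.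

With both saddle points in hand, the heights come next. Unless something else is named, an energy here is an electronic energy at ωB97M-V/def2-TZVP on geometries from B3LYP-D3(BJ)/def2-SVP in the gas phase, and a barrier is counted from the separated molecules. Setting the paths side by side, from the trans lactone path to the cis lactone path the barrier in electronic energy above the separated molecules at ωB97M-V/def2-TZVP//B3LYP-D3(BJ)/def2-SVP in the gas phase goes up by 4.1 kcal/mol, from 15.8 kcal/mol to 19.9 kcal/mol. On those figures, the trans lactone path is favoured over the cis lactone path, of the paths computed. For comparison, the barrier in electronic energy above the separated molecules at B3LYP-D3(BJ)/def2-SVP in the gas phase on the cis lactone path, 15.3 kcal/mol, is higher than that on the trans lactone path, 9.5 kcal/mol. Turning to the products, the reaction energy in electronic energy between the separate, relaxed molecules of the two sides at ωB97M-V/def2-TZVP//B3LYP-D3(BJ)/def2-SVP in the gas phase on the trans lactone path, -39.9 kcal/mol, is lower than that on the cis lactone path, -37.4 kcal/mol.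

What sets the two transition states apart? Begin with the new carbon-carbon bond. C4-C8 at the transition state of the cis lactone path, 2.34 Å, is shorter than that bond at the transition state of the trans lactone path, 2.40 Å, and the share of its change in bond order that C4-C8 has made at the transition state of the trans lactone path, 28%, and that at the transition state of the cis lactone path, 28%, are about the same. Next comes the new carbon-oxygen bond. C5-O9 at the transition state of the cis lactone path, 1.77 Å, is longer than that bond at the transition state of the trans lactone path, 1.66 Å, and the share of its change in bond order that C5-O9 has made at the transition state of the cis lactone path, 41%, is smaller than that at the transition state of the trans lactone path, 52%. As for where each saddle point stands on its path, the transition state of the trans lactone path is central, and the transition state of the cis lactone path is early. Does the C5-O9 distance at the transition state go along with the barrier?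

In this pair the lower barrier in electronic energy above the separated molecules at ωB97M-V/def2-TZVP//B3LYP-D3(BJ)/def2-SVP in the gas phase goes with the shorter C5-O9 distance at the transition state.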